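Read the drawing before anything else. One reactant is `C/[CH:6]=[C:1](/C)N`: it has a carbon-carbon double bond between C1 and C6. C1 carries a methyl group and an amino group, and C6 carries a methyl group and one hydrogen. The other reactant is `N[CH2:7][CH:4]=O`: C4 is the carbonyl carbon of a formyl group, and the methylene carbon C7 next to it carries an amino group.

Two channels come from these same reactants. In both, C7-C4 breaks, C1-C6 drops to a single bond, and C4 and C7 each form a new bond to one end of the old double bond. What differs is only which end receives which carbon.

Channel 1 is drawn as `C/[CH:6]=[C:1](/C)N.N[CH2:7][CH:4]=O>>C[C@H:6]([C@:1](C)(N)[CH:4]=O)[CH2:7]N`. Here C7-C6 forms and C4-C1 forms. In its product the formyl group is bonded to C1, beside the methyl and amino groups, and the aminomethyl group is bonded to C6.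

Channel 2 is drawn as `C/[CH:6]=[C:1](/C)N.N[CH2:7][CH:4]=O>>C[C@@H:6]([CH:4]=O)[C@:1](C)(N)[CH2:7]N`. Here C7-C1 forms and C4-C6 forms. In its product the formyl group is bonded to C6 and the aminomethyl group to C1. In both channels the reacting atoms form a ring of four atoms at the transition state, and C1, C6, C4 and C7 are those atoms.

The forecaster reasoned that the amino group on C1 would push electron density onto C6. It thought that C6 would be the nucleophilic end and that C4 would be the electrophilic site. The forecaster judged that channel 2 would pair these two carbons and would be electronically matched. It expected C7 to go to C1, where iminium character could develop. The forecaster pictured the carbonyl oxygen taking up negative charge in channel 2. In channel 1 the forecaster thought that the roles would be inverted and that the polarisation would help neither new bond. It reasoned that channel 1 would have no charge stabilisation. The forecaster expected that channel 2 would have the lower barrier, and it guessed a figure for the gap.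

Energies are given in electronic energy at B3LYP-D3/TZVP in the gas phase, unless something else is named, and a barrier is counted from the separate reactants, each as the data set optimised it on its own. The energies are the RGD1 data set's own, at B3LYP-D3/TZVP; the set assigned each saddle point to its reaction with a trained classifier and reports no path followed from any of them at a DFT level; bond orders and charges are ours, at B3LYP-D3(BJ)/def2-SVP on the data set's geometries.

The blind forecast that channel 2 would have the lower barrier holds: the barrier in electronic energy at B3LYP-D3/TZVP in the gas phase (above the separate reactants, each as the data set optimised it on its own) on channel 1, 62.9 kcal/mol, is higher than that on channel 2, 44.1 kcal/mol. As for the size of the gap, the blind forecast of 7.0 kcal/mol for the gap by which channel 2 would lie below the other, both barriers taken in electronic energy at B3LYP-D3/TZVP in the gas phase (above the separate reactants, each as the data set optimised it on its own), came out 11.8 kcal/mol too small.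

Channel 2 has the lower barrier of the two channels told here. In the calculation, the barrier in electronic energy at B3LYP-D3/TZVP in the gas phase (above the separate reactants, each as the data set optimised it on its own) of channel 2 lies 18.8 kcal/mol below that of channel 1.

Now the two products, each carrying a formyl group, an amino group and an aminomethyl group. The reaction energy in electronic energy at B3LYP-D3/TZVP in the gas phase (between the molecules of the two sides, each as the data set optimised it on its own) on channel 1, -15.8 kcal/mol, and that on channel 2, -15.2 kcal/mol, are about the same.

Then the saddle points, one at a time. Bond orders are Wiberg bond orders in the IAO basis, at B3LYP-D3(BJ)/def2-SVP on the data set's geometries.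

Take channel 1: the optimised structure has lengths of 2.42 Å for C7-C6 and 1.68 Å for C4-C1 and 2.04 Å for C7-C4 at the transition state of channel 1. For the three bonds of this ring, at the transition state of channel 1, C4-C1 is further along than C7-C4, and at the transition state of channel 1, C7-C4 is further along than C7-C6.

Channel 2 has, at its saddle point, lengths of 2.63 Å for C7-C1 and 1.57 Å for C4-C6 and 2.07 Å for C7-C4 at the transition state of channel 2. At the transition state of channel 2, C4-C6 is further along than C7-C4, and at the transition state of channel 2, C7-C1 is less advanced than C7-C4.

Now the two saddle points side by side. The transition state is central in both channels. The two channels are about the same in the C7-C4 distance and the mean share of their change in bond order that the three forming and breaking bonds have made, all at the transition state. What differs is the synchronicity: the synchronicity at the transition state of channel 2, 0.64, is smaller than that at the transition state of channel 1, 0.73.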